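`[N-:8]=[N+:1]=[O:7].COC(OC)[CH:3]=[C:6](C)C`

Which bonds have to be made and broken between O7, N1, N8, C3 and C6 in `[N-:8]=[N+:1]=[O:7].COC(OC)[CH:3]=[C:6](C)C>>COC(OC)[C@H:3]1[O:7][N:1]=[N:8][C:6]1(C)C`?

As drawn, from left to right, this step is a 1,3-dipolar cycloaddition of nitrous oxide to an alkene.

Two bonds form, O7-C3 and N8-C6. None breaks as drawn: O7-N1 drops to a single bond, and C3-C6 drops to a single bond.

What are the two molecules on the left? The first is a chain of three atoms, N8, N1 and O7, joined by two double bonds, with the negative formal charge on N8 and the positive one on N1. The second is an open chain with one double bond, the one between C3 and C6.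

What sits at the reacting atoms? C3 carries one hydrogen and a dimethoxymethyl group, whose carbon bears two methoxy groups and a hydrogen of its own. C6 carries two methyl groups and no hydrogen. O7 and N8 are the ends of the three-atom chain and carry nothing else.

What stands on the right? The product is one neutral molecule with a five-membered ring, running C3, O7, N1, N8, C6 and back to C3. The ring has a double bond between N1 and N8. C3 is a stereocentre, drawn with one configuration.

The two levels differ in how the energy is computed, not in the structures: the geometries are those of B3LYP-D3(BJ)/def2-SVP; by reaction energy is meant the difference between the separate, relaxed molecules of the two sides; electronic energies in the gas phase are used throughout. This step's reaction energy reads -10.9 kcal/mol at B3LYP-D3(BJ)/def2-SVP and -6.4 kcal/mol at B3LYP-D3(BJ)/def2-TZVP: the reaction energy shifts by +4.5 kcal/mol. Within the class, over 152 counted steps, shifts run from +3.4 kcal/mol to +4.7 kcal/mol in eight cases of ten, with a median of +4.0 kcal/mol; this step is among those counted and lies inside that span. Given a further step of the class, add 4.0 kcal/mol to its reaction energy at B3LYP-D3(BJ)/def2-SVP to estimate the one at B3LYP-D3(BJ)/def2-TZVP, with a margin of 0.7 kcal/mol, as far as that span reaches from the median; the margin is on the shift between the two levels alone, not on how accurate either level is. This step by the rule: -10.9 kcal/mol plus 4.0 kcal/mol comes to -6.9 kcal/mol; at B3LYP-D3(BJ)/def2-TZVP the calculation gives -6.4 kcal/mol, a gap of 0.5 kcal/mol, inside the margin. On the same geometries the more reliable ωB97M-V/def2-TZVP gives this step a reaction energy of -16.0 kcal/mol.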